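Which bonds have to be made and broken in `C/[N:9]=[N+:6](\C)[N-:1]C(=O)C(F)(F)F.CC(=O)O[CH:2]=[CH2:4]>>CC(=O)O[C@H:2]1[N:9](C)[N:6](C)[N:1](C(=O)C(F)(F)F)[CH2:4]1`, and what barrier does the calculation give for that step?

Two bonds have to be made: N9-C2 and N1-C4. Nothing has to be broken outright. The double bonds N9-N6 and C2-C4 each drop to a single bond, and N6-N1 is drawn as a single bond on both sides of the arrow. The step drawn here, read from left to right, is a 1,3-dipolar cycloaddition of an azimine to an alkene.

Take the azimine `C/[N:9]=[N+:6](\C)[N-:1]C(=O)C(F)(F)F` one atom at a time. It holds an open chain of three nitrogens. N9, at one end, carries a methyl group and a double bond to N6. N6, the middle atom, carries a second methyl group and a formal positive charge. N1, at the other end, carries the formal negative charge and a trifluoroacetyl group, whose carbonyl carbon is bonded directly to N1 and has the trifluoromethyl group beyond it.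

The alkene `CC(=O)O[CH:2]=[CH2:4]` has two carbons in its double bond. C2 carries one hydrogen and the oxygen of an acetate group. C4 is the methylene end and carries two hydrogens.

The partners are joined in this way: N9 bonds to the substituted carbon C2, and N1 bonds to the methylene end C4. The product `CC(=O)O[C@H:2]1[N:9](C)[N:6](C)[N:1](C(=O)C(F)(F)F)[CH2:4]1` contains a new saturated five-membered ring, in which the chain of three nitrogens is closed by C2 and C4. The acetate group now stands on a ring carbon, C2, and each of the three nitrogens has three single bonds.

Geometries from B3LYP-D3(BJ)/def2-SVP; on them electronic energies in the gas phase, barriers from the complex of the two partners. The two molecules first bind to a complex that lies 12.2 kcal/mol below them at B3LYP-D3(BJ)/def2-SVP; from the separated molecules the saddle point stands at 1.2 kcal/mol: the barriers here count from the complex, where the climb starts. One caution: in a basis of this size each partner borrows the other's basis functions once the two are close, which lowers the complex and the transition state by a few kcal/mol against the separated molecules (basis-set superposition). This step's barrier is 13.4 kcal/mol at B3LYP-D3(BJ)/def2-SVP and 16.4 kcal/mol at B3LYP-D3(BJ)/def2-TZVP: it moves by +3.0 kcal/mol. Eight of ten of the 186 steps of its class computed alike show a move between +2.0 kcal/mol and +3.9 kcal/mol, with a median of +2.9 kcal/mol: this step lies inside that span. A next step of this class computed alike: its barrier at B3LYP-D3(BJ)/def2-SVP plus the class's median, give or take 1.0 kcal/mol, is what to expect at B3LYP-D3(BJ)/def2-TZVP: it held in eight of ten or more of these steps. On this step itself 13.4 kcal/mol with the median added gives 16.3 kcal/mol, 0.1 kcal/mol from the 16.4 kcal/mol at B3LYP-D3(BJ)/def2-TZVP: within that allowance; taken as it is, the barrier at B3LYP-D3(BJ)/def2-SVP misses that at B3LYP-D3(BJ)/def2-TZVP by 3.0 kcal/mol; this step is itself among the 186 steps counted.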